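Two bonds have to be made in `CC(=O)/[CH:5]=[N+:1](/C)[O-:7].CC(=O)N[CH:3]=[CH2:8]>>CC(=O)N[C@@H:3]1[C@H:5](C(C)=O)[N:1](C)[O:7][CH2:8]1`: C5-C3 and O7-C8. What has to give way in return? C5-N1 drops to a single bond, and C3-C8 drops to a single bond. Look at the rest of the drawing. The acetamido group stands on C3, a carbonyl group stands on C5, and a methyl group stands on N1. The new ring holds five atoms: C3, C5, N1, O7 and C8.

As drawn, from left to right, this step is a 1,3-dipolar cycloaddition of a nitrone to an alkene.

The saddle point of this step is exo, with the carbonyl group on C5 turned s-trans to the C5-N1 bond. Now, how high is the barrier? And when you say "the barrier", which number do you mean? How far apart do the kinds of energy stand, what do other levels make of the same geometries, and what does a solvent do?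

Before any number, fix the convention: unless something else is named, barriers are counted from the separated molecules and given in electronic energy, in the gas phase, at ωB97M-V/def2-TZVP//B3LYP-D3(BJ)/def2-SVP. Start with the bare electronic energy, where the calculation gives a barrier of 15.7 kcal/mol above the separated molecules, in electronic energy at ωB97M-V/def2-TZVP//B3LYP-D3(BJ)/def2-SVP in the gas phase. What comes with zero-point energy? You get a barrier of 17.0 kcal/mol above the separated molecules, in electronic energy with zero-point energy at ωB97M-V/def2-TZVP//B3LYP-D3(BJ)/def2-SVP in the gas phase. For enthalpy, you have a barrier of 16.2 kcal/mol above the separated molecules, in enthalpy at ωB97M-V/def2-TZVP//B3LYP-D3(BJ)/def2-SVP in the gas phase. Move on to free energy, and you meet a barrier of 30.8 kcal/mol above the separated molecules, in free energy (harmonic, 1 atm) at ωB97M-V/def2-TZVP//B3LYP-D3(BJ)/def2-SVP in the gas phase. Treat the low modes after Grimme, and the figure is a barrier of 31.2 kcal/mol above the separated molecules, in free energy (low modes after Grimme, 1 atm) at ωB97M-V/def2-TZVP//B3LYP-D3(BJ)/def2-SVP in the gas phase.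

What about the standard state? The standard state of a free energy for dissolved molecules is the fixed concentration of each species to which that free energy refers. Count the harmonic free energy that way, and you find a barrier of 28.9 kcal/mol above the separated molecules, in free energy (harmonic, 1 M) at ωB97M-V/def2-TZVP//B3LYP-D3(BJ)/def2-SVP in the gas phase. With the low modes after Grimme, the same standard state brings a barrier of 29.3 kcal/mol above the separated molecules, in free energy (low modes after Grimme, 1 M) at ωB97M-V/def2-TZVP//B3LYP-D3(BJ)/def2-SVP in the gas phase.

Now hold the geometries still and change the method. Keeping the structures of the saddle point and of the minima on both sides as B3LYP-D3(BJ)/def2-SVP gave them, the barrier in electronic energy above the separated molecules in the gas phase is 10.4 kcal/mol at B3LYP-D3(BJ)/def2-SVP, 9.6 kcal/mol at PBE0-D3(BJ)/def2-SVP, 14.5 kcal/mol at PBE0-D3(BJ)/def2-TZVP, 16.5 kcal/mol at ωB97X-D/6-311+G(d,p) and 15.7 kcal/mol at ωB97M-V/def2-TZVP. Take each against the level of the geometry itself. With B3LYP-D3(BJ)/def2-SVP as the reference, PBE0-D3(BJ)/def2-SVP//B3LYP-D3(BJ)/def2-SVP moves the barrier, counted from the separated molecules, by no more than 0.8 kcal/mol, in electronic energy in the gas phase: the two values count as about the same. Then the larger basis: with B3LYP-D3(BJ)/def2-SVP as the reference, PBE0-D3(BJ)/def2-TZVP//B3LYP-D3(BJ)/def2-SVP gives a barrier, counted from the separated molecules, that is 4.1 kcal/mol higher, in electronic energy in the gas phase. The remaining comparison is this one: with B3LYP-D3(BJ)/def2-SVP as the reference, ωB97X-D/6-311+G(d,p)//B3LYP-D3(BJ)/def2-SVP gives a barrier, counted from the separated molecules, that is 6.1 kcal/mol higher, in electronic energy in the gas phase.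

And once a solvent surrounds the molecules? Take the two solvents one at a time. The barrier, counted from the separated molecules, rises by 3.5 kcal/mol on the way from the gas phase into a conductor-like polarizable continuum model of acetonitrile, at B3LYP-D3(BJ)/def2-SVP, in electronic energy, and the barrier, counted from the separated molecules, rises by 3.8 kcal/mol on the way from the gas phase into the SMD (solvation model based on density) continuum model of acetonitrile, at B3LYP-D3(BJ)/def2-SVP, in electronic energy. For the other solvent, the barrier, counted from the separated molecules, rises by 1.9 kcal/mol on the way from the gas phase into a conductor-like polarizable continuum model of toluene, at B3LYP-D3(BJ)/def2-SVP, in electronic energy, and the barrier, counted from the separated molecules, rises by 2.9 kcal/mol on the way from the gas phase into the SMD (solvation model based on density) continuum model of toluene, at B3LYP-D3(BJ)/def2-SVP, in electronic energy.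

So where does the step lead? The calculation shows a reaction energy of -9.7 kcal/mol between the minima at the two ends of the path, in electronic energy at B3LYP-D3(BJ)/def2-SVP in the gas phase. It also shows a reaction energy of -18.2 kcal/mol between the minima at the two ends of the path, in electronic energy at ωB97M-V/def2-TZVP//B3LYP-D3(BJ)/def2-SVP in the gas phase.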